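Which bonds are made and broken in `CC(C)(C)/[CH:6]=[CH:2]\[CH2:3][O:7][C:9](C(F)(F)F)=[NH:8]>>CC(C)(C)[C@@H:6]([CH:2]=[CH2:3])[NH:8][C:9](C(F)(F)F)=[O:7]`?

The bond to make is N8-C6 and the bond to break is O7-C3. The step drawn here, read from left to right, is a [3,3]-sigmatropic rearrangement of an allylic imidate to an amide (the Overman type). Start with the reactant on the left, an open chain. A tert-butyl group stands on C6, C6 is double-bonded to C2, and C2 is joined to the methylene carbon C3, which carries O7. The tert-butyl group and C3 are drawn on the same side of that double bond. O7 links C3 to C9, and C9 bears a trifluoromethyl group and a double bond to N8, which carries one hydrogen.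

Now the product on the right, an amide. Two drawn double bonds change their place as well. C2-C6 drops to a single bond and C3-C2 rises to a double bond, which gives a vinyl group with a methylene end at C3. N8-C9 drops to a single bond and C9-O7 rises to a double bond, which gives the carbonyl group of the amide. C6 now has four different groups: the tert-butyl group, a hydrogen, the vinyl group and N8. It is drawn as a stereocentre with one definite configuration.

Each reaction energy is taken between the reactant and the product, each at its lowest located minimum; the two levels differ in how the energy is computed, not in the structures: the geometries are those of B3LYP-D3(BJ)/def2-SVP; all energies are electronic energies in the gas phase. The reaction energy of this step is -21.6 kcal/mol at B3LYP-D3(BJ)/def2-SVP, -20.4 kcal/mol at ωB97M-V/def2-TZVP; the shift is +1.2 kcal/mol. Within the class, over 279 counted steps, the median shift is +2.6 kcal/mol and eight of ten fall between +0.6 kcal/mol and +4.7 kcal/mol; among those counted, this step lies inside that span. As to a further step of the class, the class's rule gives that step's reaction energy at ωB97M-V/def2-TZVP as the one at B3LYP-D3(BJ)/def2-SVP plus 2.6 kcal/mol, usually to within 2.1 kcal/mol, as far as that span reaches from the median; the margin is on the shift between the two levels alone, not on how accurate either level is. Worked on this step, -21.6 kcal/mol plus 2.6 kcal/mol makes -19.0 kcal/mol; at ωB97M-V/def2-TZVP the calculation gives -20.4 kcal/mol; the difference, 1.4 kcal/mol, is inside the margin.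

How often such an estimate holds was counted on some computed cases of the class; for further cases it may hold less often.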